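Groups on the reacting atoms, as `C/[CH:9]=[N:7]\[C:6](C)=[C:4](\C)N>>C[CH:9]1[N:7]=[C:6](C)[C:4]1(C)N` draws them: C9 carries a methyl group and one hydrogen, C6 carries a methyl group, and C4 carries a methyl group and an amino group. The steps classed with this one are steps that start from one molecule, taken from a public data set and computed anew; they share one pattern of bonds with it: a carbon-carbon bond forms, a carbon-nitrogen single bond becomes a double bond, a carbon-carbon double bond becomes a single bond and a carbon-nitrogen double bond becomes a single bond. In the steps of one class the same bonds change and the same ones share an atom; the members have at most 10 non-hydrogen atoms.

The reactant is an open chain. C9 is double-bonded to N7, N7 is single-bonded to C6, and C6 is double-bonded to C4, which puts the two double bonds on either side of the N7-C6 link. C4 and C9 are the two ends of that chain and share no bond in the reactant. N7 carries no hydrogen and no group beyond its two chain neighbours. The amino group on C4 has two hydrogens on its nitrogen.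

One bond forms and none breaks: C4-C9 is the new bond. C6-C4 drops to a single bond, C9-N7 drops to a single bond, and C6-N7 rises to a double bond. At the saddle point the reacting atoms form a ring of four atoms.

The product is a four-membered ring with N7 as its one nitrogen and a carbon-nitrogen double bond inside the ring. C4 and C9 now have four single bonds each and four different substituents each, and the product as drawn specifies no configuration at either.

Geometries from B3LYP-D3(BJ)/def2-SVP; on them electronic energies in the gas phase, barriers from the minimum at the reactant end of the path. The barrier of this step: 48.7 kcal/mol at B3LYP/def2-SVP; 48.4 kcal/mol at B3LYP-D3(BJ)/def2-SVP; the move, -0.3 kcal/mol. For that change the class's median is -0.3 kcal/mol over 289 steps computed alike; eight of ten lie between -0.8 kcal/mol and +0.1 kcal/mol; this step lies inside that span. In the median the class hardly moves, by -0.3 kcal/mol: what matters is the allowance; for a next step computed alike expect the barrier at B3LYP-D3(BJ)/def2-SVP within 0.5 kcal/mol of its barrier at B3LYP/def2-SVP plus the class's median: in the class itself that held for eight of ten or more of the steps. With nothing added this step's barriers at B3LYP/def2-SVP and at B3LYP-D3(BJ)/def2-SVP lie 0.3 kcal/mol apart; adding the median gives 48.4 kcal/mol and leaves 0.0 kcal/mol: within the allowance. This step is one of the 289 steps counted.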